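`FC(F)(F)c1ccc([N:5]=[N+:4]=[N-:7])cc1.C[C:6]#[C:2]CO`

Let us take this one slowly, starting from what is drawn. The bonds to be made are N5-C6 and N7-C2, and both of them form in the same step. No bond of the drawn structures breaks outright. The whole change is `FC(F)(F)c1ccc([N:5]=[N+:4]=[N-:7])cc1.C[C:6]#[C:2]CO>>C[c:6]1[n:5](-c2ccc(C(F)(F)F)cc2)[n:4][n:7][c:2]1CO`.

Who are the partners? One is the azide `FC(F)(F)c1ccc([N:5]=[N+:4]=[N-:7])cc1`. Its three nitrogen atoms stand in a row, N5 then N4 then N7, and N5 is the one attached to the benzene ring, which carries a trifluoromethyl group opposite. The other partner is the alkyne `C[C:6]#[C:2]CO`. Here C6 carries the methyl group and C2 carries the hydroxymethyl group. The product is `C[c:6]1[n:5](-c2ccc(C(F)(F)F)cc2)[n:4][n:7][c:2]1CO`, a triazole, in which the aryl-bearing nitrogen stands next to the methyl-bearing carbon.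

Count the reacting atoms with me: N5, N4, N7, C2, C6. At the transition state they form a ring of five atoms. C6-C2 is drawn as a triple bond in the alkyne and as a ring bond in the product.

Now you have what you need to ask the questions. Where on the path does the transition state lie? How long are the two new bonds there? How high is the barrier? And does the path run through in one go or in several stages?

Two conventions come in now, and then we walk. For the bookkeeping of bonds, by bond order is meant the Wiberg bond order in the IAO basis. For the energetics, energies are given in electronic energy at B3LYP-D3(BJ)/def2-SVP in the gas phase, unless something else is named, and a barrier is counted from the complex of the two partners.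

Start with the stages: in the calculation, the path has a single stage. You have one summit to find, then. Where is it? Look at the two gaps between the azide ends and the alkyne carbons, and you find that at 28% of the stretch of the path in which the bonds change the electronic energy at B3LYP-D3(BJ)/def2-SVP in the gas phase is 21.3 kcal/mol above the complex of the two partners, with N5-C6 at 2.33 Å (bond order 0.22), N7-C2 at 2.08 Å (0.33). This point is the summit itself: the transition state comes at 28% of the stretch of the path in which the bonds change. How is that position to be graded? By the computed bond orders, judged by how far the bond changes have come, the transition state is early.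

How high is it, stated as a barrier? The path's own level yields a barrier of 21.3 kcal/mol in electronic energy above the complex of the two partners at B3LYP-D3(BJ)/def2-SVP in the gas phase. A single-point energy on the same geometries comes out as a barrier of 25.3 kcal/mol in electronic energy above the complex of the two partners at ωB97M-V/def2-TZVP//B3LYP-D3(BJ)/def2-SVP in the gas phase.

What of each new bond's own midpoint? For the bond at the aryl-bearing nitrogen, N5-C6 is half changed at 61% of the stretch of the path in which the bonds change. For the bond at the terminal nitrogen, N7-C2 is half changed at 46% of that stretch.

Now go on to the product end. What is there to look at? The same two contacts again, now as ring bonds of the triazole, and the energy beside them: at 97% of the stretch of the path in which the bonds change the electronic energy at B3LYP-D3(BJ)/def2-SVP in the gas phase is 40.1 kcal/mol below the complex of the two partners, with N5-C6 at 1.51 Å (bond order 1.11), N7-C2 at 1.38 Å (1.25).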